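A: The forecaster saw the structures, the bonds that change, the level, the medium and the question. It saw no number of the calculation.

B: What is drawn?

A: The step is `C[c:9]1[n:2][n:3](-c2ccc(C#N)cc2)[c:8](=O)[o:7]1>>C[C:9]#[N+:2][N-:3]c1ccc(C#N)cc1.O=[C:8]=[O:7]`. The reactant `Cc1nn(-c2ccc(C#N)cc2)c(=O)o1` is a five-membered ring.

B: Which atoms carry what?

A: C9 carries the methyl group and is joined to N2 and O7. N3 carries the aryl ring with its para cyano group. C8 stands between N3 and O7 and carries the exocyclic oxygen. The bonds C9-O7 and N3-C8 break, and C8 leaves with both oxygens as `O=C=O`. The atoms C9, N2 and N3 remain in `CC#[N+][N-]c1ccc(C#N)cc1`. The step drawn here, read from left to right, is a loss of carbon dioxide from a 1,3,4-oxadiazol-2(3H)-one to a nitrile imine.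

B: How did the forecaster weigh the two breaking bonds?

A: The forecaster reasoned that C9-O7 would be an enol-ether type bond and N3-C8 a carbamate-like bond strengthened by its carbonyl. It reasoned that this alone would favour stretching C9-O7. It also argued that the aryl group with its cyano substituent would stabilise negative charge building on N3.

B: And the methyl group on C9?

A: The forecaster judged that it would give only weak support at that end. It concluded that the two effects would pull in opposite directions. It expected the two bonds to be stretched to similar degrees, with C9-O7 slightly longer than N3-C8.

B: How did it picture the transition state?

A: The forecaster thought that the nitrile imine would be a high-energy dipole despite the very stable carbon dioxide. It concluded that the step should be clearly endothermic. It expected a late transition state with both bonds largely broken.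

B: And the barrier?

A: The forecaster reasoned that two strong ring bonds would have to be broken. It judged that this cost would set the barrier.

B: Now the calculation. Take the carbon-oxygen bond of the ring.

A: The reactant ring holds C9-O7 measuring 1.36 Å at the reactant end of the path, and the computed path reaches C9-O7 measuring 2.26 Å at the transition state. The forecast of 2.05 Å for C9-O7 came out 0.21 Å too short.

B: And the bond from N3 to the carbonyl carbon?

A: Here the path runs from N3-C8 measuring 1.39 Å at the reactant end of the path to N3-C8 measuring 1.79 Å at the transition state. The forecast of 1.95 Å for N3-C8 came out 0.16 Å too long.

B: How far has each bond come at the saddle point?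

A: Bond orders are Wiberg bond orders in the IAO basis and charges are IAO charges, at B3LYP-D3(BJ)/def2-SVP. The optimised structure carries a bond order of 0.16 for C9-O7 at the transition state and a bond order of 0.51 for N3-C8. The two remaining bonds of interest stand at a bond order of 2.23 for C9-N2 and a bond order of 1.61 for C8-O7. C9-O7 has made 85% of its change in bond order, and N3-C8 has made 56% of its change in bond order. By both length and bond order, the two bonds are stretched less evenly than the forecaster expected. The two breaking bonds have made 70% of their change in bond order on average. The blind forecast that the transition state would be late holds: the saddle point is late.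

B: Then the energies. What does the whole step cost?

A: The level is B3LYP-D3(BJ)/def2-TZVP//B3LYP-D3(BJ)/def2-SVP in the gas phase and the energies are given in electronic energy, unless something else is named; a barrier is counted from the reactant at its lowest located minimum. The calculation has a reaction energy in electronic energy between the separate, relaxed molecules of the two sides at B3LYP-D3(BJ)/def2-TZVP//B3LYP-D3(BJ)/def2-SVP in the gas phase that comes to 35.9 kcal/mol.

B: What does a continuum around the molecule do to the climb?

A: Going from the gas phase to a conductor-like polarizable continuum model of acetonitrile at B3LYP-D3(BJ)/def2-SVP, in electronic energy, lowers the barrier, counted from the reactant at its lowest located minimum, by 4.1 kcal/mol. For the other medium, going from the gas phase to a conductor-like polarizable continuum model of toluene at B3LYP-D3(BJ)/def2-SVP, in electronic energy, lowers the barrier, counted from the reactant at its lowest located minimum, by 2.1 kcal/mol.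

B: And the height of the climb across the functionals?

A: With the saddle point and the minima on both sides kept as optimised at B3LYP-D3(BJ)/def2-SVP, the barrier in electronic energy above the reactant at its lowest located minimum in the gas phase comes to 53.2 kcal/mol at B3LYP-D3(BJ)/def2-SVP, 57.3 kcal/mol at M06-2X/6-311+G(d,p), 59.2 kcal/mol at PBE0-D3(BJ)/def2-SVP, 58.5 kcal/mol at ωB97X-D/def2-TZVP and 50.7 kcal/mol at B3LYP-D3(BJ)/def2-TZVP. The blind forecast of 40.0 kcal/mol for the barrier in electronic energy above the reactant at its lowest located minimum at B3LYP-D3(BJ)/def2-TZVP//B3LYP-D3(BJ)/def2-SVP in the gas phase came out 10.7 kcal/mol too low.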